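`O=C1CC[N+:6](=[CH2:8])[N-:7]1.C1CC([CH:3]=[CH2:5])C1`

Notes to self: one saddle point, several levels. Two bonds have to be made here, C8-C3 and N7-C5, in `O=C1CC[N+:6](=[CH2:8])[N-:7]1.C1CC([CH:3]=[CH2:5])C1>>O=C1CC[N:6]2[CH2:8][C@@H:3](C3CCC3)[CH2:5][N:7]12`. C8-N6 drops to a single bond, and C3-C5 drops to a single bond. As drawn, from left to right, this step is a 1,3-dipolar cycloaddition of an azomethine imine to an alkene.

Reading the drawing: the left-hand molecule is a five-membered ring with a carbonyl group. N6 and N7 sit next to each other in that ring. N6 carries the positive charge and the methylene end C8, and N7 carries the negative charge. The alkene has a terminal carbon, C5, and C3, which bears the cyclobutyl group. C8 joins C3 and N7 joins C5, so a new five-membered ring closes through N6, and the product has two rings sharing both nitrogens.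

The saddle point has the exo shape. It and the minima on both sides were optimised at B3LYP-D3(BJ)/def2-SVP in gas phase, and every other level here is a single point on those structures. Open for me: how far does the barrier of this one saddle point differ from level to level? Which levels put it over the number of the geometry's own level, and which under it? And what becomes of the reaction energy?

What follows is electronic energy at B3LYP-D3(BJ)/def2-SVP in the gas phase, with each barrier counted from the separated molecules, wherever nothing else is named.

Shifts come first. Keeping the basis set in place, in electronic energy in the gas phase, the change from B3LYP-D3(BJ)/def2-SVP to B3LYP/def2-SVP//B3LYP-D3(BJ)/def2-SVP raises the barrier, counted from the separated molecules, by 8.8 kcal/mol. On a second basis set, in electronic energy in the gas phase, the change from B3LYP-D3(BJ)/def2-SVP to B3LYP/6-31G(d)//B3LYP-D3(BJ)/def2-SVP raises the barrier, counted from the separated molecules, by 8.4 kcal/mol (this shift includes the effect of dropping the dispersion correction). With a different functional on the original basis set, in electronic energy in the gas phase, the change from B3LYP-D3(BJ)/def2-SVP to PBE0-D3(BJ)/def2-SVP//B3LYP-D3(BJ)/def2-SVP lowers the barrier, counted from the separated molecules, by 1.6 kcal/mol. The remaining two levels share a basis set of their own. For the one, in electronic energy in the gas phase, the change from B3LYP-D3(BJ)/def2-SVP to ωB97X-D/def2-TZVP//B3LYP-D3(BJ)/def2-SVP raises the barrier, counted from the separated molecules, by 5.7 kcal/mol. For the other, in electronic energy in the gas phase, the change from B3LYP-D3(BJ)/def2-SVP to ωB97M-V/def2-TZVP//B3LYP-D3(BJ)/def2-SVP raises the barrier, counted from the separated molecules, by 4.3 kcal/mol.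

Now the barriers, in that same order of levels. The starting point is a 6.0 kcal/mol barrier in electronic energy above the separated molecules at B3LYP-D3(BJ)/def2-SVP in the gas phase. Next comes a 14.8 kcal/mol barrier in electronic energy above the separated molecules at B3LYP/def2-SVP//B3LYP-D3(BJ)/def2-SVP in the gas phase. The second basis set brings a 14.4 kcal/mol barrier in electronic energy above the separated molecules at B3LYP/6-31G(d)//B3LYP-D3(BJ)/def2-SVP in the gas phase. The different functional brings a 4.4 kcal/mol barrier in electronic energy above the separated molecules at PBE0-D3(BJ)/def2-SVP//B3LYP-D3(BJ)/def2-SVP in the gas phase. The remaining pair starts with an 11.7 kcal/mol barrier in electronic energy above the separated molecules at ωB97X-D/def2-TZVP//B3LYP-D3(BJ)/def2-SVP in the gas phase. It closes with a 10.3 kcal/mol barrier in electronic energy above the separated molecules at ωB97M-V/def2-TZVP//B3LYP-D3(BJ)/def2-SVP in the gas phase.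

The reaction energies get the same order. The geometry's own level has a reaction energy that comes to -43.1 kcal/mol in electronic energy between the separate, relaxed molecules of the two sides at B3LYP-D3(BJ)/def2-SVP in the gas phase. Its companion on the same basis set has a reaction energy that comes to -35.8 kcal/mol in electronic energy between the separate, relaxed molecules of the two sides at B3LYP/def2-SVP//B3LYP-D3(BJ)/def2-SVP in the gas phase. The second basis set brings a reaction energy that comes to -35.0 kcal/mol in electronic energy between the separate, relaxed molecules of the two sides at B3LYP/6-31G(d)//B3LYP-D3(BJ)/def2-SVP in the gas phase. The different functional brings a reaction energy that comes to -52.5 kcal/mol in electronic energy between the separate, relaxed molecules of the two sides at PBE0-D3(BJ)/def2-SVP//B3LYP-D3(BJ)/def2-SVP in the gas phase. The remaining pair starts with a reaction energy that comes to -44.4 kcal/mol in electronic energy between the separate, relaxed molecules of the two sides at ωB97X-D/def2-TZVP//B3LYP-D3(BJ)/def2-SVP in the gas phase. It closes with a reaction energy that comes to -45.4 kcal/mol in electronic energy between the separate, relaxed molecules of the two sides at ωB97M-V/def2-TZVP//B3LYP-D3(BJ)/def2-SVP in the gas phase.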